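Which alkene carbon ends up bonded to sulfur when `N#CCC#[N+][S-]` adds across `CC(C)=Cc1ncco1`? In `N#CC[C:2]#[N+:9][S-:7]`, the atoms C2, N9 and S7 form a linear-drawn chain: a cyanomethyl group stands on C2, N9 carries the formal positive charge and S7 the formal negative one. In `C[C:1](C)=[CH:4]c1ncco1`, the double bond C1-C4 has two different ends: C1 bears two methyl groups, and C4 bears a hydrogen and an oxazole ring. Each end of the chain has to find a partner at one end of the double bond, and two pairings exist.

The methyl-bearing carbon at carbon path is `N#CC[C:2]#[N+:9][S-:7].C[C:1](C)=[CH:4]c1ncco1>>C[C:1]1(C)[C:2](CC#N)=[N:9][S:7][C@@H:4]1c1ncco1`. Here C2-C1 and S7-C4 form, and the product is `CC1(C)C(CC#N)=NS[C@@H]1c1ncco1`. The methyl-bearing carbon at sulfur path is `N#CC[C:2]#[N+:9][S-:7].C[C:1](C)=[CH:4]c1ncco1>>C[C:1]1(C)[S:7][N:9]=[C:2](CC#N)[C@H:4]1c1ncco1`. Here C2-C4 and S7-C1 form, and the product is `C[C:1]1(C)[S:7][N:9]=[C:2](CC#N)[C@H:4]1c1ncco1`. Each drawn product holds a five-membered ring with the cyanomethyl group on the carbon of the new carbon-nitrogen double bond. On both paths, C1-C4 drops to a single bond. The two products differ in what stands beside sulfur in the ring: the carbon with the oxazole ring in one, the carbon with the two methyl groups in the other.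

Three matters are open. How far have the new bonds come at each transition state? How high is each barrier? And what sets the two transition states apart?

Bond progress comes into view through bond order, and the bond orders are of Wiberg's kind, in the IAO basis, at B3LYP-D3(BJ)/def2-SVP. Where C2 meets C1, C2-C1 has made 31% of its change in bond order at the transition state of the methyl-bearing carbon at carbon path, and S7-C4 has made 22% of its change in bond order. For the other pairing, C2-C4 has made 29% of its change in bond order at the transition state of the methyl-bearing carbon at sulfur path, and S7-C1 has made 32% of its change in bond order.

Now the heights of the two saddle points. Throughout, energies are given in electronic energy at ωB97M-V/def2-TZVP//B3LYP-D3(BJ)/def2-SVP in the gas phase, unless something else is named, and a barrier is counted from the separated molecules. For this pair of paths, going from the methyl-bearing carbon at sulfur path to the methyl-bearing carbon at carbon path raises the barrier in electronic energy above the separated molecules at ωB97M-V/def2-TZVP//B3LYP-D3(BJ)/def2-SVP in the gas phase by 2.4 kcal/mol, from 6.7 kcal/mol to 9.1 kcal/mol. In the calculation, the methyl-bearing carbon at sulfur path is favoured over the methyl-bearing carbon at carbon path, of the paths computed.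

What separates the two transition states? Taking the overall progress of the forming bonds, the mean share of their change in bond order that the two forming bonds have made at the transition state of the methyl-bearing carbon at sulfur path, 30%, and that at the transition state of the methyl-bearing carbon at carbon path, 26%, are about the same. Where do the saddle points stand along their paths? The transition state is early in both paths. How evenly do the two new bonds develop? The synchronicity at the transition state of the methyl-bearing carbon at sulfur path, 0.96, is larger than that at the transition state of the methyl-bearing carbon at carbon path, 0.82. Looking at the pairing of S7 with C1 on its own, S7-C1 and C2-C4 are about equally far along at the transition state of the methyl-bearing carbon at sulfur path.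

What of the two products themselves? The reaction energy in electronic energy between the separate, relaxed molecules of the two sides at ωB97M-V/def2-TZVP//B3LYP-D3(BJ)/def2-SVP in the gas phase on the methyl-bearing carbon at sulfur path, -56.6 kcal/mol, is lower than that on the methyl-bearing carbon at carbon path, -54.2 kcal/mol.

A final comparison returns to the two barriers, now with the method used for the geometries. The barrier in electronic energy above the separated molecules at B3LYP-D3(BJ)/def2-SVP in the gas phase on the methyl-bearing carbon at sulfur path, 2.0 kcal/mol, is lower than that on the methyl-bearing carbon at carbon path, 3.4 kcal/mol.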